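In the reaction as drawn, `COCc1cc[c:9]([O:2][C:5](OC)=[S:6])cc1>>COCc1cc[c:9]([S:6][C:5](OC)=[O:2])cc1`, the ring carbon C9 carries the oxygen O2, its two ring neighbours each bear a hydrogen, and the ring position para to C9 carries a methoxymethyl group. The step drawn here, read from left to right, is a 1,3 shift of an aryl group from oxygen to sulfur in O-aryl thiono compounds.

The reactant, `COCc1cc[c:9]([O:2][C:5](=[S:6])OC)cc1`, is a thionocarbonate. Its thiocarbonyl carbon C5 is bound to three heteroatoms: O2, the oxygen of a methoxy group, and the sulfur S6 through a double bond. O2 is the bridging atom between the aromatic ring and C5, while S6 is terminal, bonded to C5 alone. The product, `COCc1cc[c:9]([S:6][C:5](=[O:2])OC)cc1`, is a thiocarbonate ester of an arenethiol. In it S6 is the bridging atom, bonded to both C9 and C5, and O2 is a terminal carbonyl oxygen on C5. The new bond on the product side is C9-S6, which joins the ring carbon to sulfur. The bond that is gone is C9-O2. Within the chain of O2, C5 and S6, O2-C5 rises to a double bond and C5-S6 drops to a single bond.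

Reaction energies are differences between the reactant and the product, each at its lowest located minimum; the two levels differ in how the energy is computed, not in the structures: the geometries are those of B3LYP-D3(BJ)/def2-SVP; electronic energies in the gas phase are used throughout. For this step the calculation gives a reaction energy of -13.4 kcal/mol at M06-2X/def2-TZVP and of -14.7 kcal/mol at ωB97M-V/def2-TZVP: the reaction energy shifts by -1.3 kcal/mol. For this class (253 counted steps), shifts run from -1.5 kcal/mol to -1.1 kcal/mol in eight cases of ten, with a median of -1.2 kcal/mol; this step is among those counted and lies inside that span. For a further step of this class, the reaction energy at ωB97M-V/def2-TZVP is estimated as the one at M06-2X/def2-TZVP less 1.2 kcal/mol, allowing 0.3 kcal/mol, that span's farthest reach from its median; that margin is on the change of level alone. For this step the rule yields -13.4 kcal/mol less 1.2 kcal/mol, that is -14.6 kcal/mol; the value computed at ωB97M-V/def2-TZVP is -14.7 kcal/mol, a gap of 0.1 kcal/mol, inside the margin; taken over unchanged, the value at M06-2X/def2-TZVP would lie 1.3 kcal/mol from the one at ωB97M-V/def2-TZVP.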